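`CC(C)/[CH:1]=[S+:8]/[O-:6].C/[CH:2]=[CH:7]/C(F)(F)F>>CC(C)[C@H:1]1[S:8][O:6][C@H:2](C)[C@H:7]1C(F)(F)F`

`CC(C)/[CH:1]=[S+:8]/[O-:6].C/[CH:2]=[CH:7]/c1ccco1>>CC(C)[C@@H:1]1[S:8][O:6][C@@H:2](C)[C@@H:7]1c1ccco1`

The pair shown is made of two reactions of a single class: from left to right as drawn, a 1,3-dipolar cycloaddition of a sulfine (a thiocarbonyl oxide) to an alkene each time.

The trifluoromethyl member and the 2-furyl member start from the same sulfine: an isopropyl group on C1, a double bond C1-S8, and O6 on S8, drawn with a plus charge on S8 and a minus charge on O6. Beside it on each left-hand side stands an alkene with a double bond C2-C7 and a methyl group on C2. On each right-hand side stands one molecule, a ring of five atoms that runs C1, S8, O6, C2, C7 and closes back to C1. Two new bonds stand there in both members, C1-C7 and O6-C2. C1-S8 drops to a single bond, and C7-C2 drops to a single bond. The two formal charges are gone, and no link between two atoms is lost. The one group that is changed sits on C7: trifluoromethyl in the trifluoromethyl member, 2-furyl in the 2-furyl member. On the left-hand side it hangs on an alkene carbon, on the right-hand side on a ring carbon. Each time that carbon is C7, an atom whose bonds change.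

Reaction energies are ranked with their signs, the more negative being the lower, and not ranked at 1.0 kcal/mol or less apart; a reaction energy is, for both members, the difference between the separate, relaxed molecules of the two sides, left-hand side subtracted from right-hand side; the level B3LYP-D3(BJ)/def2-SVP and electronic energy are common to the four reaction energies; the structures of reactants and products were optimised once, in the gas phase, and both media use them.

Taken in the gas phase, the reaction energy is -42.0 kcal/mol in the trifluoromethyl member's case and -40.1 kcal/mol in the 2-furyl member's; the two differ by 1.9 kcal/mol, with the trifluoromethyl member the lower.

For the reaction energy in a conductor-like polarizable continuum model of acetonitrile the calculation returns -38.2 kcal/mol for the trifluoromethyl member and -36.5 kcal/mol for the 2-furyl member; the trifluoromethyl member's reaction energy is the lower of the two, by 1.7 kcal/mol.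

On paper, the 2-furyl member's reaction forwards and the trifluoromethyl member's backwards add up to an exchange, whose energy is the 2-furyl member's reaction energy less the trifluoromethyl member's.

Putting the conductor-like model of acetonitrile in place of the gas phase shifts the trifluoromethyl member's reaction energy by +3.8 kcal/mol and the 2-furyl member's by +3.6 kcal/mol; with its sign, the difference is +1.9 kcal/mol before and +1.7 kcal/mol after the change, 0.2 kcal/mol apart.

For this class the count runs over 480 pairs, which draw on 376 reactions: 0.6 kcal/mol is the median size of a difference's change, 3.4 kcal/mol that of a reaction energy's shift; in eight pairs out of ten the change is 1.1 kcal/mol or less; of 374 pairs with a lower member in the gas phase, that member is still the lower in the conductor-like model of acetonitrile in 338, the other one in none, and the call is too close in 36; this pair is part of that count.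

For a pair of the class that was not counted, estimate the difference in the conductor-like model of acetonitrile by the one in the gas phase; eight times out of ten the two lie within 1.1 kcal/mol; the lower member stays the lower in 338 of 374 pairs that can be ranked; the 0.6 kcal/mol of a difference compares with 3.4 kcal/mol for a reaction energy on its own: at least double; the accuracy of the continuum model is not what these counts test.

This pair's own difference changes by 0.2 kcal/mol between the two settings, within the rule's 1.1 kcal/mol; in the gas phase as in the conductor-like model of acetonitrile, the lower reaction energy belongs to the trifluoromethyl member.

How often such an estimate holds was counted on some computed cases of the class; for further cases it may hold less often.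

Oxidised sulfur needs a larger basis than def2-SVP. With the geometries unchanged, a better level, ωB97M-V/def2-TZVP, gives gas-phase reaction energies of -32.3 kcal/mol for the trifluoromethyl member and -32.6 kcal/mol for the 2-furyl member. By those values the two reaction energies are too close to rank. In acetonitrile, by the same solvent shifts as above, they become -28.5 kcal/mol for the trifluoromethyl member and -29.0 kcal/mol for the 2-furyl member, so there the two reaction energies are too close to rank.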